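What changes at the reacting atoms in the step `c1ccc2c(c1)c(C1CCCN=1)[c:2](n2-c1cc(F)c(OC)cc1)[O-:1].[CH2:7]([Br:8])c1ccc(F)cc1>>c1c(ccc([CH2:7][O:1][c:2]2c(C3CCCN=3)c3c(n2-c2cc(c(cc2)OC)F)cccc3)c1)F.[Br-:8]`, and how high is its barrier?

O1-C7 has to form and C7-Br8 has to break. What happens here is an SN2 attack on an alkyl halide by an aryloxide.

The groups around these atoms come next. In the substrate, O1 carries the formal negative charge and sits on C2, a carbon of a five-membered ring. That ring is fused to a benzene ring and holds a nitrogen, which bears an aryl group with a methoxy group and, next to it, a fluorine. The other ring carbon beside C2 carries a second five-membered ring, a cyclic imine. In the fluorobenzyl bromide, C7 is a methylene carbon joined to Br8 and to a phenyl ring with fluorine opposite the methylene. In the products, O1 is bonded to C7, and Br8 stands alone as bromide.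

Four questions are open. How long are the two reacting bonds at the transition state? What are their bond orders? What becomes of C2-O1, drawn as a single bond on both sides? Which partner gives up charge?

The computed structures give C7-Br8 of length 1.98 Å at the path's start. The two reacting bonds appear with O1-C7 at 1.98 Å and C7-Br8 at 2.54 Å at the saddle. The new bond appears with O1-C7 of length 1.46 Å in the path's last minimum.

For the bonding itself, GFN2-xTB yielded the Wiberg bond orders and the charges. The saddle-point structure holds an O1-C7 bond order of 0.34 in the transition state beside a C7-Br8 bond order of 0.41. For the third bond, the calculation gives a C2-O1 bond order of 1.33.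

Now the flow of charge between the partners. The substrate has given up charge at the transition state, and the fluorobenzyl bromide has taken up charge at the transition state.

That leaves the height of the barrier. The measure is gas-phase free energy (Grimme's treatment of low modes, 1 atm and 298 K), from the complex of both partners, if nothing else is said. Both geometries and energies stem from the neural network potential OrbMol v2. This step has a barrier of 18.8 kcal/mol. The path was traced from one starting conformer. The potential approximates ωB97M-V/def2-TZVPD.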